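`C[S@@:9](=[O:6])[C:3](C)(CCc1ccco1)[CH3:8]>>C[S:9][OH:6].C[C:3](CCc1ccco1)=[CH2:8]`

`C[S@@:9](=[O:6])[C:3](C)(CCCC#N)[CH3:8]>>C[S:9][OH:6].C[C:3](CCCC#N)=[CH2:8]`

Taken from left to right as drawn, each of the two reactions is a sulfoxide syn elimination.

One swap separates the two structures: a 2-furyl group in the 2-furyl member, a cyanomethyl group in the cyanomethyl member. Left-hand side of each: a single molecule, the sulfoxide. S9 carries a methyl group and O6, and it is bonded to C3. C3 also carries a methyl group, the methyl carbon C8 with its hydrogen H8, and the chain that ends in the swapped group. Right-hand side of each: two molecules. One is a small sulfur compound, the identical molecule in both members, with a methyl group on S9, then O6, then the former H8 on O6. The other is an alkene with its double bond between C3 and C8.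

Bond changes, the same for both members: H8-O6 forms, C8-C3 rises to a double bond, and H8-C8 and C3-S9 break. The sulfur-oxygen bond is drawn double on the left and single on the right.

The swapped group sits further off, on no reacting atom and next to none. Two methylene carbons stand between it and C3, counting the cyanomethyl group's own methylene as part of the group. On the left it belongs to the sulfoxide, on the right to the alkene.

The structures of reactants and products were optimised once, at B3LYP-D3(BJ)/def2-SVP, and their harmonic frequencies come from that level too; a difference of 1.0 kcal/mol or less is too close to call; above that, the lower reaction energy is the more negative or less positive one; either member's reaction energy is a difference between the separate, relaxed molecules of the two sides: right-hand side less left-hand side; neither the level nor the medium changes: each number is a reaction energy at B3LYP-D3(BJ)/def2-SVP in the gas phase; each free energy is that of ideal gases at 1 atm and 298.15 K; where one molecule becomes two, vibration is traded for the free motion of a further molecule, and the entropy so gained puts the reaction energy in free energy below the electronic one.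

The reaction energies in electronic energy are 13.8 kcal/mol (the 2-furyl member) and 12.4 kcal/mol (the cyanomethyl member); the two differ by 1.4 kcal/mol, with the cyanomethyl member the lower.

Taken in free energy, the reaction energy is -3.3 kcal/mol in the 2-furyl member's case and -3.3 kcal/mol in the cyanomethyl member's, one and the same value to the tenth: no lower member is named.

The difference, the cyanomethyl member's reaction energy less the 2-furyl member's, is itself a reaction energy: that of a formal exchange, the cyanomethyl member's reaction run forwards and the 2-furyl member's run backwards.

The step from electronic energy to free energy changes the reaction energy of the 2-furyl member by -17.1 kcal/mol and that of the cyanomethyl member by -15.7 kcal/mol; the difference was -1.4 kcal/mol and becomes 0.0 kcal/mol: a change of 1.4 kcal/mol.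

In this class, where 80 pairs of 76 reactions are counted, by size, reaction energies shift by 15.6 kcal/mol in the median and differences change by 0.8 kcal/mol; eight in ten differences change by no more than 1.4 kcal/mol; a lower member can be named in electronic energy in 46 pairs: in free energy the same member is lower in 36, the other in none, and the call is too close in 10; this pair is one of the pairs counted for the class.

In the case of one more pair from this class, the difference in electronic energy is kept as the estimate in free energy, with 1.4 kcal/mol either way covering eight cases out of ten; in 36 of the 46 ranked pairs the lower member stays the same; for a single reaction energy the median shift is 15.6 kcal/mol: at least twice a difference's 0.8 kcal/mol; the accuracy of the harmonic treatment is not what these counts test.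

For this pair the rule is off by 1.4 kcal/mol, a miss within the 1.4 kcal/mol that covers eight pairs in ten; in electronic energy the lower reaction energy belongs to the cyanomethyl member; in free energy the call is too close.

How often such an estimate holds was counted on some computed cases of the class; for further cases it may hold less often.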